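`Cc1ccc(/[C:1](=[N:8]\C)[N:9]=[N+:4]=[N-:2])cc1`

Student: Which atoms react when this azide closes its ring, and what sits on them?

Tutor: Start with the groups as drawn. C1 carries a para-tolyl group, N8 carries a methyl group, and the azide hangs on C1 through N9. The whole step is `Cc1ccc(/[C:1](=[N:8]\C)[N:9]=[N+:4]=[N-:2])cc1>>Cc1ccc(-[c:1]2[n:8](C)[n:2][n:4][n:9]2)cc1`. The step drawn here, read from left to right, is an azide-tetrazole ring closure. The molecule on the left has C1 double-bonded to N8 and single-bonded to N9. Its azide is the chain N9, N4, N2, with the formal positive charge on N4 and the formal negative charge on N2 at the end of the chain. On this side N2 is bonded to N4 alone, and N8 is bonded to C1 and the methyl carbon. The molecule on the right is a tetrazole, a five-membered ring of one carbon and four nitrogens, and it carries no formal charges. One bond is new on the product side: N8-N2 forms and closes the ring, which runs C1, N8, N2, N4, N9 and back to C1. No bond is gone from the drawing. N8-C1 and N9-N4 drop to single bonds, and C1-N9 rises to a double bond.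

Electronic energies in the gas phase are used throughout; each reaction energy is taken between the reactant and the product, each at its lowest located minimum; one set of geometries, optimised at B3LYP-D3(BJ)/def2-SVP, serves both levels. This step's reaction energy reads -17.9 kcal/mol at B3LYP/def2-SVP and -18.2 kcal/mol at B3LYP-D3(BJ)/def2-SVP; that is a shift of -0.3 kcal/mol. For this class (401 counted steps), shifts run from -1.2 kcal/mol to -0.3 kcal/mol in eight cases of ten, with a median of -0.8 kcal/mol; this step, one of those counted, lies at the upper end of that span. For a further step in this class, the estimate of the reaction energy at B3LYP-D3(BJ)/def2-SVP is the value at B3LYP/def2-SVP less 0.8 kcal/mol, give or take 0.5 kcal/mol, as far as that span reaches from the median; that margin is on the change of level alone. Worked on this step, -17.9 kcal/mol less 0.8 kcal/mol makes -18.7 kcal/mol; at B3LYP-D3(BJ)/def2-SVP the calculation gives -18.2 kcal/mol; the difference, 0.5 kcal/mol, is inside the margin.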